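In `c1ccc(cc1)[C@H]1CNC(C21CC[N:4](CC2)C1(CCCCC1)C(C)C)=O.[CH2:5](C(=O)NC)[Cl:3]>>CNC(=O)[CH2:5][N@+:4]1(C2(C(C)C)CCCCC2)CC[C@]2(CC1)C(=O)NC[C@@H]2c1ccccc1.[Cl-:3]`, N4 is a ring nitrogen with three carbon neighbours: two methylene carbons of a six-membered ring, which shares a spiro carbon with a five-membered lactam ring, and a cyclohexane ring carbon that also bears an isopropyl group. C5 is a methylene carbon bonded to Cl3 and to the carbonyl carbon of a methylamide group. In kind, the step is an SN2 attack on an alkyl halide by a tertiary amine. N4-C5 forms and C5-Cl3 breaks. In the product N4 has four carbon neighbours and a formal positive charge, and Cl3 is a chloride ion.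

For the analysis of the saddle point, Wiberg bond orders and charges come from GFN2-xTB. Three questions stand open: how long the two bonds are at the saddle point, how far each has changed there, and which partner gives electrons. The chloroacetamide has C5-Cl3 measuring 1.79 Å in the path's first minimum. The two bonds of the saddle point come to 2.11 Å for N4-C5 and 2.34 Å for C5-Cl3 at the saddle. The product has an N4-C5 separation of 1.52 Å at the product end of the path. How far has each bond changed? The computed structure carries a bond order of 0.35 for N4-C5 at the saddle and a bond order of 0.49 for C5-Cl3. And the electrons? In the calculation, the substrate has given up charge at the saddle point, and the chloroacetamide has taken up charge at the saddle point.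

How high is the barrier? The origin of structures and energies is a neural network potential, OrbMol v2. Now the energy: barriers count from the isolated molecules, in gas-phase free energy (1 atm, 298 K, low modes treated after Grimme), save where noted. The step has a barrier that comes to 42.2 kcal/mol. A single starting conformer stands behind the barrier. The potential approximates ωB97M-V in def2-TZVPD.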